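`CC[C:2](C)=[N+:6]=[N-:1].COC[N:3]=[CH2:4]`

Which number is the barrier of this step, when I keep seeing several for one saddle point?

Start with the ring of five atoms in which the bonds change, C2, N6, N1, N3 and C4, and read them off the labelled reaction: `CC[C:2](C)=[N+:6]=[N-:1].COC[N:3]=[CH2:4]>>CC[C@:2]1(C)[N:6]=[N:1][N:3](COC)[CH2:4]1`. As drawn, from left to right, this step is a 1,3-dipolar cycloaddition of a diazo compound to an imine. The diazo carbon C2 carries a methyl and an ethyl group, and N1 is the far end of the three-atom chain C2, N6, N1. The imine brings N3, which bears the methoxymethyl group, and the methylene end C4. Two bonds form: C2-C4 joins carbon to carbon, and N1-N3 joins nitrogen to nitrogen. C2-N6 drops to a single bond, and so does C4-N3. The drawn product is a five-membered ring with three nitrogen atoms in a row, and C2 is now a quaternary centre.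

Now the questions. How high does the saddle point stand? Does that height change with the kind of energy? And from which starting point is the climb counted?

What follows is electronic energy at ωB97M-V/def2-TZVP on geometries from B3LYP-D3(BJ)/def2-SVP in the gas phase wherever nothing else is named, with each barrier counted from the separated molecules. The calculation then gives a 10.0 kcal/mol barrier in electronic energy above the separated molecules at ωB97M-V/def2-TZVP//B3LYP-D3(BJ)/def2-SVP in the gas phase. That is our bare electronic figure, and the other kinds of energy come next. Zero-point energy is the first correction, and with it the step shows an 11.7 kcal/mol barrier in electronic energy with zero-point energy above the separated molecules at ωB97M-V/def2-TZVP//B3LYP-D3(BJ)/def2-SVP in the gas phase. Enthalpy comes next, with a 10.8 kcal/mol barrier in enthalpy above the separated molecules at ωB97M-V/def2-TZVP//B3LYP-D3(BJ)/def2-SVP in the gas phase. Free energy brings a 25.2 kcal/mol barrier in free energy (harmonic, 1 atm) above the separated molecules at ωB97M-V/def2-TZVP//B3LYP-D3(BJ)/def2-SVP in the gas phase. Treating the low modes differently brings a 25.5 kcal/mol barrier in free energy (low modes after Grimme, 1 atm) above the separated molecules at ωB97M-V/def2-TZVP//B3LYP-D3(BJ)/def2-SVP in the gas phase.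

The standard state is the reference concentration or pressure at which each species is taken when its free energy is quoted, and for dissolved species it is a fixed concentration. With that reference, the harmonic treatment has a 23.3 kcal/mol barrier in free energy (harmonic, 1 M) above the separated molecules at ωB97M-V/def2-TZVP//B3LYP-D3(BJ)/def2-SVP in the gas phase. The treatment of low modes has a 23.6 kcal/mol barrier in free energy (low modes after Grimme, 1 M) above the separated molecules at ωB97M-V/def2-TZVP//B3LYP-D3(BJ)/def2-SVP in the gas phase.

So far every count began at the separated molecules. The two partners can also meet in a complex, and that complex is a second zero. From there the step shows a 15.1 kcal/mol barrier in electronic energy above the complex of the two partners at ωB97M-V/def2-TZVP//B3LYP-D3(BJ)/def2-SVP in the gas phase. On the free-energy side the same zero brings a 17.6 kcal/mol barrier in free energy (low modes after Grimme, 1 M) above the complex of the two partners at ωB97M-V/def2-TZVP//B3LYP-D3(BJ)/def2-SVP in the gas phase. How far apart do the two zeros lie? At the double-zeta level, counted from the complex of the two partners the barrier in electronic energy at B3LYP-D3(BJ)/def2-SVP in the gas phase is 7.3 kcal/mol higher than counted from the separated molecules. Keep basis-set superposition in mind: with a double-zeta basis, partners that sit close use each other's basis functions, so the complex and the saddle point both come out a few kcal/mol too low relative to the separated molecules.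

Where does the step lead? The drawn ring stands at the end of the path. The calculation shows a reaction energy in electronic energy between the minima at the two ends of the path at ωB97M-V/def2-TZVP//B3LYP-D3(BJ)/def2-SVP in the gas phase that comes to -31.1 kcal/mol. It shows a reaction energy in electronic energy between the minima at the two ends of the path at B3LYP-D3(BJ)/def2-SVP in the gas phase that comes to -25.1 kcal/mol.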